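The forecaster could see the structures, the bonds that change, the level, the medium and the question. It could see no number of the calculation, neither an energy nor a length. I start from the same drawing, and I read it before anything else: `C[N-:8][N+:3]#[C:1]c1ccc(F)cc1.N#C[C:9]#[C:4]C#N>>C[n:8]1[n:3][c:1](-c2ccc(F)cc2)[c:9](C#N)[c:4]1C#N`.

The step drawn here, read from left to right, is a 1,3-dipolar cycloaddition of a nitrile imine to an alkyne.

Partner A is `C[N-:8][N+:3]#[C:1]c1ccc(F)cc1`, which bears C1, N3 and N8, and partner B is `N#C[C:9]#[C:4]C#N`, which bears C4 and C9.

What can I read off directly? N8 carries the methyl group and the negative formal charge. N3 carries the positive formal charge. C1 is joined to N3 by a triple bond and carries the fluorophenyl ring. C4 and C9 are joined by a triple bond, and each bears a cyano group. Two bonds form: C1-C9 and N8-C4. The product carries a five-membered ring.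

That much is settled, so I go on to the forecaster's line. The forecaster reasoned that the alkyne would be extremely electron-poor, with a cyano group on each of its two carbons. It judged the nitrile imine to be a nucleophilic dipole with its largest coefficient on N8. The forecaster argued that such a matched pairing should make for an easy climb from the complex. It expected the alkyne to need little deformation on the way to the transition state. It guessed a figure for that barrier. The forecaster reasoned that N8 should reach for C4 first. It expected N8-C4 to be the shorter contact at the transition state. It expected C1-C9 to be the longer contact, because the aryl-stabilised carbon end should be less reactive. The forecaster concluded that an easy climb and an exothermic ring closure should place the transition state early. It pictured long forming bonds at that point, with the alkyne slightly bent.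

Now I turn to the calculation, one question at a time. I take the energy next.

Unless something else is named, barriers are counted from the complex of the two partners and given in electronic energy, in the gas phase, at M06-2X/def2-TZVP//B3LYP-D3(BJ)/def2-SVP.

What does the climb cost? Here the calculation gives a 4.3 kcal/mol barrier above the complex of the two partners, in electronic energy at M06-2X/def2-TZVP//B3LYP-D3(BJ)/def2-SVP in the gas phase. The blind forecast of 8.0 kcal/mol for the barrier in electronic energy above the complex of the two partners at M06-2X/def2-TZVP//B3LYP-D3(BJ)/def2-SVP in the gas phase turned out 3.7 kcal/mol too high.

Then the ring closure. It carries a reaction energy that comes to -108.9 kcal/mol between the minima at the two ends of the path, in electronic energy at M06-2X/def2-TZVP//B3LYP-D3(BJ)/def2-SVP in the gas phase.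

How long are the two contacts at the top of the climb? The optimised structure has C1-C9 at 2.43 Å at the transition state. On that contact, the forecast of 2.50 Å for C1-C9 turned out 0.07 Å too long, which counts as a hit. In the same structure, the other contact shows N8-C4 at 2.33 Å. The forecast of 2.20 Å for N8-C4 turned out 0.13 Å too short, which counts as a hit. The path ends with C1-C9 at 1.43 Å at the product end of the path and N8-C4 at 1.36 Å. The path runs in one stage, and along the path C1-C9 and N8-C4 change together.

What do the orbitals of the separate molecules show? I compare the two possible pairings: the gap from the HOMO of partner B to the LUMO of partner A at B3LYP-D3(BJ)/def2-SVP, 7.6 eV, is larger than the gap from the HOMO of partner A to the LUMO of partner B at B3LYP-D3(BJ)/def2-SVP, 2.6 eV.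

By bond order is meant the Wiberg bond order in the IAO basis, by charge the IAO charge, at B3LYP-D3(BJ)/def2-SVP.

What has crossed between the two molecules at the top? Partner A has given up 0.24 e of charge at the transition state, and partner B has taken up 0.24 e of charge at the transition state.

I look at the contacts once more, now through their electrons. The structure carries a bond order of 0.18 for C1-C9 at the transition state and a bond order of 0.19 for N8-C4. The two bonds of the old frame carry a bond order of 2.05 for C1-N3 and a bond order of 2.31 for C9-C4.

How far along is all this? C1-C9 stands at 12% of its change in bond order, and N8-C4 stands at 13% of its change in bond order. On average the two forming bonds stand at 13% of their change in bond order. The blind forecast that the transition state would be early holds: the transition state is early.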